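We begin at the board with what is drawn: `c1(O)c(C)c(oc(=O)c1C)/C=C/[C@@H](C)C/C=C/C(=C/[C@@H]([C@H]([OH:6])/C(=C/C)C)C)C.c1c[n+:9](ccc1N(C)C)[C:7](C)=O.C(=O)(C)[O-:5]>>c1(c(c(c(oc1=O)/C=C/[C@H](C/C=C/C(C)=C/[C@@H]([C@H]([O:6][C:7](C)=O)/C(C)=C/C)C)C)C)O)C.[OH:5]C(=O)C.[n:9]1ccc(cc1)N(C)C`. On the left we have three partners. The substrate bears a secondary hydroxyl group, with H6 on O6. The acetyl dimethylaminopyridinium has its acetyl carbon C7 bonded to the ring nitrogen N9, which carries a formal positive charge, and the ring bears a dimethylamino group across from N9. The acetate carries its formal negative charge on O5. On the right, O6 bears the acetyl group, O5 bears the former H6, and N9 stands neutral in the ring. So O6-C7 forms, H6-O5 forms, C7-N9 breaks and O6-H6 breaks.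

The drawing shows an acyl transfer from an acyl pyridinium ion to an alcohol, with a carboxylate taking the proton.

The forecaster was shown the drawings, the bonds that change, the method and the questions, and no number. The forecaster expected a tight ion pair among the reactants in the gas phase. The forecaster reasoned that this attraction would be partly given up as charge was neutralised. The forecaster thought that the dimethylamino group would temper the electrophilicity of C7 somewhat. It reasoned that the ring should be an excellent leaving group. The forecaster judged that the branched chain and the alkenyl group on the carbinol carbon should add some cost. To the forecaster, reorganising the ion pair should also add to the barrier. The forecaster thought that favourable ion pairing should keep these costs in check. For the saddle point, the forecaster pictured O6 only partly bonded to C7. It reasoned that C7-N9 should be stretched because the stable leaving group would depart readily once oxygen donation began.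

Now we turn to the calculation. The source of the structures and energies is the neural network potential OrbMol v2. The potential was trained to match ωB97M-V with def2-TZVPD. The electronic energies were corrected by a small network trained on related steps at the potential's target DFT level. The zero is the minimum at the start of the path, with gas-phase electronic energy; in that minimum the molecules lie together as one complex.

For the whole step we write down a reaction energy of -16.0 kcal/mol, from one end of the path to the other, with the products together as one complex. How high is the climb? The calculation returns an activation barrier of 6.4 kcal/mol. The blind guess of 11.0 kcal/mol for the barrier ended up 4.6 kcal/mol too high. Just one starting arrangement and conformer of the partners was followed.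

Next we draw the saddle point itself, bond by bond. The bond orders are of Wiberg's kind, computed with GFN2-xTB.

Where does the proton stand? In the reactant we have O6-H6 of length 1.00 Å at the path's reactant end. The saddle point has O6-H6 of length 1.17 Å at the saddle point and an H6-O5 distance of 1.25 Å at the transition state. Beside these lengths we write a bond order of 0.43 for O6-H6 and a bond order of 0.39 for H6-O5. In the product, the former H6 sits on O5, with an H6-O5 length of 0.98 Å in the path's last minimum.

How far has the incoming oxygen come? In the product we find O6-C7 at 1.37 Å at the product end. The saddle point shows a bond order of 0.36 for O6-C7 in the transition state, and beside it we put an O6-C7 distance of 1.88 Å in the transition structure. The guess of 1.70 Å for O6-C7 proved 0.18 Å too short.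

That leaves the ring nitrogen. The reactant has C7-N9 of length 1.47 Å at the reactant end. At the transition state we write a bond order of 0.81 for C7-N9 at the saddle, and next to it a C7-N9 distance of 1.54 Å in the transition state. The guess of 1.80 Å for C7-N9 ended up 0.26 Å too long. Zero-point energy is not part of the electronic energies, while a hydrogen moves in this step. At the end of this path the pyridine has left the carbon; a shallow tetrahedral adduct on the way is not ruled out at the reference level.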